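`C1CC1[N+:6](=[CH2:7])[O-:1].C[C:5](C)=[CH:9]C(=O)C(F)(F)F`

Both reactions start from the same molecule, `C1CC1[N+:6](=[CH2:7])[O-:1]`, and in both it meets an alkene whose C5 carries two methyl groups. The atoms O1, N6 and C7 of that molecule add across C5 and C9. Two bonds form, C7-C5 and O1-C9, and a ring of five atoms closes in each product. C5-C9 drops to a single bond, and so does C7-N6. For one of the pair, the reaction as drawn is `C1CC1[N+:6](=[CH2:7])[O-:1].C[C:5](C)=[CH:9]C(=O)C(F)(F)F>>C[C:5]1(C)[CH2:7][N:6](C2CC2)[O:1][C@@H:9]1C(=O)C(F)(F)F`.

What differs? Only the group on C9. One alkene is `C[C:5](C)=[CH:9]C(=O)C(F)(F)F`, with a trifluoroacetyl group there; the other is `C[C:5](C)=[CH:9]C(F)F`, with a difluoromethyl group. The change sits directly on an atom that takes on a new bond, O1-C9, and next to C5, an atom of the other new bond, C7-C5.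

What does this one change do to the barrier? Unless the sentence names something else, read every energy as electronic energy at ωB97M-V/def2-TZVP on geometries from B3LYP-D3(BJ)/def2-SVP in the gas phase and every barrier as measured from the separated molecules. In the calculation, going from the difluoromethyl member to the trifluoroacetyl member lowers the barrier in electronic energy above the separated molecules at ωB97M-V/def2-TZVP//B3LYP-D3(BJ)/def2-SVP in the gas phase by 2.5 kcal/mol, from 14.2 kcal/mol to 11.7 kcal/mol.

What differs at the transition states? Bond orders are Wiberg bond orders in the IAO basis, at B3LYP-D3(BJ)/def2-SVP. How far has O1-C9, the bond at the changed carbon, come? The share of its change in bond order that O1-C9 has made at the transition state of the trifluoroacetyl member, 21%, is smaller than that at the transition state of the difluoromethyl member, 37%.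

And C7-C5, at the carbon with the two methyl groups? The share of its change in bond order that C7-C5 has made at the transition state of the difluoromethyl member, 48%, is smaller than that at the transition state of the trifluoroacetyl member, 54%.

How do the two bonds stand against each other in the trifluoroacetyl member? At the transition state of the trifluoroacetyl member, O1-C9 is less advanced than C7-C5.

What of the two bonds as a pair? The mean share of their change in bond order that the two forming bonds have made at the transition state of the difluoromethyl member, 42%, and that at the transition state of the trifluoroacetyl member, 38%, are about the same.

How evenly do they change? The synchronicity at the transition state of the trifluoroacetyl member, 0.56, is smaller than that at the transition state of the difluoromethyl member, 0.87.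

Where on the path does each saddle point stand? The transition state of the difluoromethyl member is central, and the transition state of the trifluoroacetyl member is early.

Where does each step end? The reaction energy in electronic energy between the separate, relaxed molecules of the two sides at ωB97M-V/def2-TZVP//B3LYP-D3(BJ)/def2-SVP in the gas phase for the trifluoroacetyl member, -28.8 kcal/mol, is higher than that for the difluoromethyl member, -35.2 kcal/mol.

Does the progress of O1-C9 go along with the barrier here?

In this pair the lower barrier in electronic energy above the separated molecules at ωB97M-V/def2-TZVP//B3LYP-D3(BJ)/def2-SVP in the gas phase goes with the smaller share of its change in bond order that O1-C9 has made at the transition state.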